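In the reaction `O=[S@:5]1[O:6][CH2:1][CH:9]=[CH:4][C@@H:7]1c1ccc(Br)cc1>>O=[S:5]=[O:6].Brc1ccc(/[CH:7]=[CH:4]\[CH:9]=[CH2:1])cc1`, the reactant is a six-membered ring built from S5, O6, C1, C9, C4 and C7. S5 bears a second oxygen outside the ring and is bonded to O6 and C7. O6 sits next to the methylene carbon C1, and C7 bears the para-bromophenyl group. C9 and C4 lie between C1 and C7 and share the only carbon-carbon double bond of the ring. Two bonds must break, C7-S5 and C1-O6. C4-C9 drops to a single bond, while C7-C4 and C9-C1 each rise to a double bond. O6-S5 rises to a double bond, and S5 departs with both oxygens as sulfur dioxide. The bromophenyl group stays on C7, which becomes one end of the diene. As drawn, from left to right, this step is a retro-hetero-Diels-Alder loss of sulfur dioxide from a sultine to a diene.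

The saddle point and the minima on both sides were optimised at B3LYP-D3(BJ)/def2-SVP, and every other level enters as a single point on those geometries. At the saddle point, the reacting atoms form a ring of six atoms, and the transition state is endo. How high is the barrier at the level of the geometries? What does each single point give for that barrier? And what energy separates the two sides of the step?

What follows is electronic energy at B3LYP-D3(BJ)/def2-SVP in the gas phase wherever nothing else is named, with each barrier counted from the reactant at its lowest located minimum. For the step as a whole, the calculation starts from a 22.6 kcal/mol barrier in electronic energy above the reactant at its lowest located minimum at B3LYP-D3(BJ)/def2-SVP in the gas phase. The first single point gives a 28.5 kcal/mol barrier in electronic energy above the reactant at its lowest located minimum at M06-2X/def2-TZVP//B3LYP-D3(BJ)/def2-SVP in the gas phase. The second brings a 28.3 kcal/mol barrier in electronic energy above the reactant at its lowest located minimum at PBE0-D3(BJ)/def2-SVP//B3LYP-D3(BJ)/def2-SVP in the gas phase. The third yields a 27.4 kcal/mol barrier in electronic energy above the reactant at its lowest located minimum at ωB97X-D/def2-TZVP//B3LYP-D3(BJ)/def2-SVP in the gas phase.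

Now the two sides of the step, the reactant on one and sulfur dioxide with the diene on the other. The level of the geometries gives a reaction energy in electronic energy between the separate, relaxed molecules of the two sides at B3LYP-D3(BJ)/def2-SVP in the gas phase that comes to 14.3 kcal/mol. The first single point, on the minima alone, gives a reaction energy in electronic energy between the separate, relaxed molecules of the two sides at M06-2X/def2-TZVP//B3LYP-D3(BJ)/def2-SVP in the gas phase that comes to 10.1 kcal/mol. The second brings a reaction energy in electronic energy between the separate, relaxed molecules of the two sides at PBE0-D3(BJ)/def2-SVP//B3LYP-D3(BJ)/def2-SVP in the gas phase that comes to 21.5 kcal/mol. The third yields a reaction energy in electronic energy between the separate, relaxed molecules of the two sides at ωB97X-D/def2-TZVP//B3LYP-D3(BJ)/def2-SVP in the gas phase that comes to 5.1 kcal/mol.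

How large is each shift of the barrier against the level of the geometries? Taking the single points in the same order, going from B3LYP-D3(BJ)/def2-SVP to M06-2X/def2-TZVP//B3LYP-D3(BJ)/def2-SVP, in electronic energy in the gas phase, raises the barrier, counted from the reactant at its lowest located minimum, by 5.8 kcal/mol. Next, going from B3LYP-D3(BJ)/def2-SVP to PBE0-D3(BJ)/def2-SVP//B3LYP-D3(BJ)/def2-SVP, in electronic energy in the gas phase, raises the barrier, counted from the reactant at its lowest located minimum, by 5.7 kcal/mol. Finally, going from B3LYP-D3(BJ)/def2-SVP to ωB97X-D/def2-TZVP//B3LYP-D3(BJ)/def2-SVP, in electronic energy in the gas phase, raises the barrier, counted from the reactant at its lowest located minimum, by 4.8 kcal/mol.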